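State how the step `COC(=O)c1ccc([CH2:4][C:7](=[O:9])[N-:6][Cl:2])cc1>>COC(=O)c1ccc([CH2:4][N:6]=[C:7]=[O:9])cc1.[Cl-:2]` runs along its path, bond by bond, and how high its barrier stands.

Answer: C4-N6 has to form, and C4-C7 and N6-Cl2 have to break. In the same step C7-N6 rises to a double bond. As drawn, from left to right, this step is a Hofmann rearrangement of an N-haloamide anion to an isocyanate and a halide ion.

In the reactant `COC(=O)c1ccc([CH2:4][C:7](=[O:9])[N-:6][Cl:2])cc1`, C4 is a methylene carbon between the benzene ring and the carbonyl carbon C7. C7 carries O9 and N6, and N6 carries the formal negative charge and Cl2. The ring also bears a methyl ester group, para to the ring carbon that holds C4, and this group is drawn alike on both sides. In the product `COC(=O)c1ccc([CH2:4][N:6]=[C:7]=[O:9])cc1`, C4 is joined to N6, N6 to C7 and C7 to O9, so the chain ends in an isocyanate group, and Cl2 leaves as the chloride ion `[Cl-:2]`. C4 thus moves from C7 to N6, and N6 gives up Cl2.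

The drawing leaves the path itself open, and the calculation follows it. Barriers are counted from the minimum at the reactant end of the path; unless something else is named they are given in electronic energy, in a conductor-like polarizable continuum model of water, at B3LYP-D3(BJ)/ma-def2-SVP (with p functions on hydrogen); the geometries were optimised in that medium too. Bond orders are Wiberg bond orders in the IAO basis.

The atoms to watch along that path are C4, C7, N6 and Cl2. In the calculation, at 2% of the stretch of the path in which the bonds change the electronic energy at B3LYP-D3(BJ)/ma-def2-SVP (with p functions on hydrogen) in a conductor-like polarizable continuum model of water is 4.6 kcal/mol above the minimum at the reactant end of the path, with C4-N6 at 2.33 Å (bond order 0.04), C4-C7 at 1.58 Å (0.87), N6-Cl2 at 1.99 Å (0.83).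

How high is the barrier? The calculation finds a 14.6 kcal/mol barrier in electronic energy above the minimum at the reactant end of the path at B3LYP-D3(BJ)/ma-def2-SVP (with p functions on hydrogen) in a conductor-like polarizable continuum model of water. Beside it stands a 22.1 kcal/mol barrier in electronic energy above the minimum at the reactant end of the path at ωB97M-V/def2-TZVP//B3LYP-D3(BJ)/ma-def2-SVP (with p functions on hydrogen) in a conductor-like polarizable continuum model of water.

Where on the path does the transition state lie? The transition state lies at 37% of the stretch of the path in which the bonds change. How far have the bond changes come at that saddle point? Judged by how far the bond changes have come at the transition state, 44% on average (under 40% early, over 60% late), the transition state is central; the per cent of the stretch says where it lies on the way, which is another measure. Which has come further at the transition state, N6-Cl2 or C4-N6? At the transition state, C4-N6 is less advanced than N6-Cl2. And how does N6-Cl2 stand against C4-C7 there? N6-Cl2 is further along than C4-C7 at the transition state.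

Do the bonds change together or one after the other? Along the path N6-Cl2 changes before C4-N6. Where along the stretch is each of C4-N6, C4-C7 and N6-Cl2 half changed? N6-Cl2 is half changed at 30% of the stretch of the path in which the bonds change, C4-C7 is half changed at 42% of that stretch and C4-N6 is half changed at 56% of that stretch. Along the path the bonds change in one stage.

The bond to look at next is C4-N6, with C4-C7 and N6-Cl2 beside it. On the computed path, at 76% of the stretch of the path in which the bonds change the electronic energy at B3LYP-D3(BJ)/ma-def2-SVP (with p functions on hydrogen) in a conductor-like polarizable continuum model of water is 11.2 kcal/mol below the minimum at the reactant end of the path, with C4-N6 at 1.72 Å (bond order 0.73), C4-C7 at 2.08 Å (0.12), N6-Cl2 at 2.88 Å (0.01).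

At 76% of that stretch the path is not yet at its end: the energy there lies 31.2 kcal/mol above the minimum at the product end of the path. The calculation gives a reaction energy of -42.4 kcal/mol in electronic energy between the minima at the two ends of the path at B3LYP-D3(BJ)/ma-def2-SVP (with p functions on hydrogen) in a conductor-like polarizable continuum model of water. This step's reaction energy is better taken from ωB97M-V/def2-TZVP, which on the same geometries gives -35.2 kcal/mol.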